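Two groups sit on or next to the reacting atoms in `CO[c:6]1[cH:8][cH:5]o[cH:9]1.CCC[CH:1]=[O:3]>>CCC[C@H:1]1[C@H:5]2O[C@H:9]([C:6](OC)=[CH:8]2)[O:3]1`. The methoxy group stands on C6, which neighbours C9, and the propyl chain stands on C1, the carbonyl carbon of the aldehyde. C5 and C9 are the two ring carbons bonded to the furan oxygen, and each carries a hydrogen.

Which bonds change? C5-C1 forms and C9-O3 forms. C1-O3 drops to a single bond, C5-C8 and C6-C9 each drop to a single bond, and C8-C6 rises to a double bond. The step drawn here, read from left to right, is a hetero-Diels-Alder reaction of a diene with a heterodienophile.

What should this cost, and where should it end? The forecaster reasoned that the furan ring must give up its aromatic stabilization and that this loss would raise the barrier. The forecaster argued that exchanging the strong carbonyl pi bond should recover less energy than the all-carbon case. It reasoned that the methoxy group should enrich the diene and lower the barrier somewhat. The forecaster concluded that the lost stabilization would nearly cancel the gain from the new sigma bonds, so the reaction should still end downhill.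

How high is the barrier, then? The level is ωB97M-V/def2-TZVP//B3LYP-D3(BJ)/def2-SVP in the gas phase, the energies are given in electronic energy and a barrier is counted from the separated molecules, unless something else is named. The calculation arrives at a barrier of 26.2 kcal/mol at ωB97M-V/def2-TZVP//B3LYP-D3(BJ)/def2-SVP in the gas phase, in electronic energy, above the separated molecules. The blind forecast of 27.0 kcal/mol for the barrier in electronic energy above the separated molecules at ωB97M-V/def2-TZVP//B3LYP-D3(BJ)/def2-SVP in the gas phase came out 0.8 kcal/mol too high, which counts as a hit.

What becomes of that number when the kind of energy changes? Zero-point energy is the vibrational energy that a molecule keeps even at absolute zero. Adding it gives a barrier of 28.1 kcal/mol at ωB97M-V/def2-TZVP//B3LYP-D3(BJ)/def2-SVP in the gas phase, in electronic energy with zero-point energy, above the separated molecules. Enthalpy comes next, with a barrier of 27.3 kcal/mol at ωB97M-V/def2-TZVP//B3LYP-D3(BJ)/def2-SVP in the gas phase, in enthalpy, above the separated molecules. Free energy brings a barrier of 41.2 kcal/mol at ωB97M-V/def2-TZVP//B3LYP-D3(BJ)/def2-SVP in the gas phase, in free energy (harmonic, 1 atm), above the separated molecules. Treating the low modes after Grimme yields a barrier of 41.8 kcal/mol at ωB97M-V/def2-TZVP//B3LYP-D3(BJ)/def2-SVP in the gas phase, in free energy (low modes after Grimme, 1 atm), above the separated molecules. The change of standard state leads to a barrier of 39.3 kcal/mol at ωB97M-V/def2-TZVP//B3LYP-D3(BJ)/def2-SVP in the gas phase, in free energy (harmonic, 1 M), above the separated molecules. Both treatments at once yield a barrier of 39.9 kcal/mol at ωB97M-V/def2-TZVP//B3LYP-D3(BJ)/def2-SVP in the gas phase, in free energy (low modes after Grimme, 1 M), above the separated molecules.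

How much does the choice of method matter on fixed geometries? Level after level on the same structures (the saddle point and the minima on both sides, from B3LYP-D3(BJ)/def2-SVP), the barrier in electronic energy above the separated molecules in the gas phase reads 24.5 kcal/mol at B3LYP-D3(BJ)/def2-SVP, 29.0 kcal/mol at B3LYP/6-31G(d), 26.1 kcal/mol at ωB97X-D/def2-SVP, 28.6 kcal/mol at ωB97X-D/def2-TZVP and 26.2 kcal/mol at ωB97M-V/def2-TZVP. Set against the level of the geometries, going from B3LYP-D3(BJ)/def2-SVP to B3LYP/6-31G(d)//B3LYP-D3(BJ)/def2-SVP, in electronic energy in the gas phase, raises the barrier, counted from the separated molecules, by 4.5 kcal/mol. The next comparison is this: going from B3LYP-D3(BJ)/def2-SVP to ωB97X-D/def2-SVP//B3LYP-D3(BJ)/def2-SVP, in electronic energy in the gas phase, raises the barrier, counted from the separated molecules, by 1.6 kcal/mol. Finally, going from B3LYP-D3(BJ)/def2-SVP to ωB97X-D/def2-TZVP//B3LYP-D3(BJ)/def2-SVP, in electronic energy in the gas phase, raises the barrier, counted from the separated molecules, by 4.1 kcal/mol.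

What does a continuum solvent do to the barrier? For acetonitrile, at B3LYP-D3(BJ)/def2-SVP, in electronic energy, a conductor-like polarizable continuum model of acetonitrile in place of the gas phase moves the barrier, counted from the separated molecules, by 0.6 kcal/mol: the two values count as about the same. The second model of that solvent tells the same way: at B3LYP-D3(BJ)/def2-SVP, in electronic energy, the SMD (solvation model based on density) continuum model of acetonitrile in place of the gas phase moves the barrier, counted from the separated molecules, by 0.2 kcal/mol: the two values count as about the same. Turning to toluene, at B3LYP-D3(BJ)/def2-SVP, in electronic energy, a conductor-like polarizable continuum model of toluene in place of the gas phase moves the barrier, counted from the separated molecules, by 0.3 kcal/mol: the two values count as about the same. With its second model, at B3LYP-D3(BJ)/def2-SVP, in electronic energy, the SMD (solvation model based on density) continuum model of toluene in place of the gas phase moves the barrier, counted from the separated molecules, by 0.2 kcal/mol: the two values count as about the same.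

Where does the step lead? The path shows a reaction energy of 5.3 kcal/mol at ωB97M-V/def2-TZVP//B3LYP-D3(BJ)/def2-SVP in the gas phase, in electronic energy, between the minima at the two ends of the path. It also shows a reaction energy of 11.2 kcal/mol at B3LYP-D3(BJ)/def2-SVP in the gas phase, in electronic energy, between the minima at the two ends of the path. The step has a reaction energy of -3.5 kcal/mol at ωB97M-V/def2-TZVP//B3LYP-D3(BJ)/def2-SVP in the gas phase, in electronic energy, between the separate, relaxed molecules of the two sides. The blind forecast of -4.0 kcal/mol for the reaction energy in electronic energy between the separate, relaxed molecules of the two sides at ωB97M-V/def2-TZVP//B3LYP-D3(BJ)/def2-SVP in the gas phase came out 0.5 kcal/mol too low, which counts as a hit.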